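The trifluoromethyl member: `C[C:8]#[N+:7][S-:3].FC(F)(F)[N:2]=[CH2:5]>>C[C:8]1=[N:7][S:3][CH2:5][N:2]1C(F)(F)F`. The cyanomethyl member: `C[C:8]#[N+:7][S-:3].N#CC[N:2]=[CH2:5]>>C[C:8]1=[N:7][S:3][CH2:5][N:2]1CC#N`.

The two reactions shown share their class: either one, taken from left to right as drawn, is a 1,3-dipolar cycloaddition of a nitrile sulfide to an imine.

In both members the nitrile sulfide `C[C:8]#[N+:7][S-:3]` stands on the left-hand side: its C8 bears a methyl group and is triple-bonded to N7, which carries a formal positive charge and is bonded to S3, which carries a formal negative charge. Beside it stands an imine whose N2 is double-bonded to the methylene carbon C5; in the trifluoromethyl member this partner is `[CH2:5]=[N:2]C(F)(F)F`, in the cyanomethyl member `[CH2:5]=[N:2]CC#N`. The right-hand side of each reaction is one molecule, `C[C:8]1=[N:7][S:3][CH2:5][N:2]1C(F)(F)F` in the trifluoromethyl member and `C[C:8]1=[N:7][S:3][CH2:5][N:2]1CC#N` in the cyanomethyl member, built on a five-membered ring of C8, N7, S3, C5 and N2 with no formal charges. Two bonds are new in it, C8-N2 and S3-C5. No bond is gone outright: C8-N7, drawn triple on the left, is drawn double on the right, and N2-C5, drawn double on the left, is drawn single on the right. The one changed group is the substituent on N2, an atom whose bonds change, and it stands there on both sides. In the trifluoromethyl member its carbon, bearing three fluorines, is bonded to N2; in the cyanomethyl member a methylene carbon is bonded to N2 and the cyano group stands next to that carbon, one atom off N2.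

Neither the level nor the medium changes: each number is a reaction energy at B3LYP-D3(BJ)/def2-SVP in the gas phase; the structures of reactants and products were optimised once, at B3LYP-D3(BJ)/def2-SVP, and their harmonic frequencies come from that level too; a difference of 1.0 kcal/mol or less is too close to call; above that, the lower reaction energy is the more negative or less positive one; one definition serves both members: right-hand side less left-hand side, taken between the separate, relaxed molecules of the two sides; in the free energies the temperature is 298.15 K and each molecule is an ideal gas at 1 atm; where two molecules become one, the free motion of two is traded for vibration in one, and the entropy so lost puts the reaction energy in free energy above the electronic one.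

In electronic energy the reaction energy of the trifluoromethyl member is -42.5 kcal/mol and that of the cyanomethyl member -43.7 kcal/mol; the two differ by 1.2 kcal/mol, with the cyanomethyl member the lower.

Taken in free energy, the reaction energy is -26.3 kcal/mol in the trifluoromethyl member's case and -27.0 kcal/mol in the cyanomethyl member's; the two differ by 0.7 kcal/mol: too close to call.

The cyanomethyl member's reaction energy less the trifluoromethyl member's equals the energy of an exchange on paper, in which the cyanomethyl member's reaction runs forwards and the trifluoromethyl member's backwards.

On going from electronic energy to free energy the reaction energy of the trifluoromethyl member shifts by +16.2 kcal/mol, the one of the cyanomethyl member by +16.7 kcal/mol: the difference goes from -1.2 kcal/mol to -0.7 kcal/mol, a change of 0.5 kcal/mol.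

From 58 reactions of this class 71 pairs were formed and counted: a pair's difference changes by a median of 0.6 kcal/mol, against 17.4 kcal/mol for a reaction energy alone, both as sizes; in eight pairs out of ten the change is 1.9 kcal/mol or less; for the 54 pairs that can be ranked in electronic energy, the ranking in free energy is the same in 49, reversed in none and too close to call in 5; this pair was itself counted for the class.

Given a further pair from this class, estimate the difference in free energy by the one in electronic energy; eight times out of ten the two lie within 1.9 kcal/mol; the lower member stays the lower in 49 of 54 pairs that can be ranked; for a single reaction energy the median shift is 17.4 kcal/mol: at least twice a difference's 0.6 kcal/mol; the accuracy of the harmonic treatment is not what these counts test.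

Carried over unchanged, this pair's difference would be off by 0.5 kcal/mol, within the 1.9 kcal/mol allowed; the cyanomethyl member lies lower in electronic energy, while in free energy no lower member can be named.

How often such an estimate holds was counted on some computed cases of the class; for further cases it may hold less often.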